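Which groups sit on or next to the reacting atoms? The reaction as drawn is `CCO[C:5]1=[C:3](C)[N:2](C)[C:4](=[O:8])[C:9]1=[O:7]>>CCO[C:5](/[C:3](C)=[N:2]/C)=[C:9]=[O:7].[C-:4]#[O+:8]`. As drawn, from left to right, this step is a loss of carbon monoxide from a pyrrole-2,3-dione to an imidoylketene.

The reactant `CCO[C:5]1=[C:3](C)[N:2](C)[C:4](=[O:8])[C:9]1=[O:7]` is a five-membered ring of N2, C3, C5, C9 and C4. N2 bears a methyl group, C3 bears a second one, and C5 bears the ethoxy group. C3 and C5 share the ring's carbon-carbon double bond. C4 is an amide carbonyl carbon with O8, bonded to N2. C9 is a ketone carbon with O7, bonded to C4 and C5.

Which bonds are lost? N2-C4 breaks and C4-C9 breaks. These are the two ring bonds of C4, and the ring opens.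

What changes among the atoms of the chain? N2-C3 rises to a double bond. C5-C3 drops to a single bond. C9-C5 rises to a double bond.

What do the products look like? C4 departs with O8 as `[C-:4]#[O+:8]`, drawn with a triple bond, a formal negative charge on C4 and a formal positive charge on O8. The open chain `CCO[C:5](=[C:9]=[O:7])/[C:3](C)=[N:2]/C` has C9 with double bonds to both C5 and O7, and its other end is the imine nitrogen N2.

Nothing was optimised in a solvent model: the gas-phase geometries are kept, and the energy in such a model is computed on them as they are; every barrier is taken from the reactant at its lowest located minimum; all barriers rest on electronic energies from B3LYP-D3(BJ)/def2-SVP. From the gas phase to a conductor-like polarizable continuum model of acetonitrile this step's barrier goes from 53.0 kcal/mol to 57.8 kcal/mol; the shift with the change of medium is +4.8 kcal/mol. In the class as counted, 245 steps, the same change of medium shifts the barrier by +5.1 kcal/mol in the median, and by +4.0 kcal/mol to +6.0 kcal/mol in eight of ten; this step, itself counted, lies within that span. For a further step that belongs to this class, add 5.1 kcal/mol to its barrier in the gas phase to estimate the one in the conductor-like model of acetonitrile, the margin being 1.1 kcal/mol, the span's greatest distance from the median; no error of a continuum model is in that margin, only the spread of the shift. On the present step 53.0 kcal/mol plus 5.1 kcal/mol comes out at 58.1 kcal/mol; the calculation in the conductor-like model of acetonitrile gives 57.8 kcal/mol, a distance of 0.3 kcal/mol, inside the margin; with nothing added the gap would be 4.8 kcal/mol.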